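Question: which bonds have to be made and broken in the step `C[C:4](=[O:3])[N-:7][N+:6]#[C:5]c1cc(F)cc(F)c1>>C[c:4]1[o:3][c:5](-c2cc(F)cc(F)c2)[n:6][n:7]1`, and what stands on each side of it?

The step drawn here, read from left to right, is a ring closure of an N-acyl nitrile imine to a 1,3,4-oxadiazole.

The bond to be made is C5-O3, and it is the one new bond of the step. No link between two atoms has to be broken outright; the drawing asks instead for a shift of multiple bonds around the new link. C4-O3 drops to a single bond, N7-C4 rises to a double bond, and C5-N6 passes from the triple bond of the reactant to a double bond.

The reactant is an open-chain molecule, neutral overall, with two formal charges: a negative one on N7 and a positive one on N6. Its two reacting ends are the acetyl group, which holds C4 and its carbonyl oxygen O3, and the carbon C5 of the nitrile imine unit. The product is a five-membered ring with no formal charge left on any atom, and O3 is the one oxygen atom of that ring. C4 bears a methyl group. C5 bears a phenyl ring with a fluorine atom at each of its two meta positions.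

The two reaction energies told here are taken between the reactant and the product, each at its lowest located minimum, as the product side's energy less the reactant side's; the geometries, the harmonic frequencies and the energies all come from one level, B3LYP-D3(BJ)/def2-SVP in the gas phase; the class is one in which one molecule becomes another. For this step the calculation gives a reaction energy of -34.1 kcal/mol in electronic energy and of -32.3 kcal/mol with zero-point energy: its correction is +1.8 kcal/mol. Zero-point energy is what vibrations hold even at absolute zero; as many molecules leave as entered, and what changes is how stiff the vibrations are. Over 14,077 computed steps of every class in which one molecule becomes another (up to 26 non-hydrogen atoms), the corrections centre on a median of 0.0 kcal/mol, with four in five between -0.9 kcal/mol and +1.8 kcal/mol; for any such step of a class not counted here the electronic reaction energy stands as the estimate; margin 1.8 kcal/mol. Set apart as this class, 134 counted steps show a median correction of +1.6 kcal/mol, with +1.5 kcal/mol to +1.9 kcal/mol for four in five; the step told here stands inside that range. The finer rule puts the reaction energy with zero-point energy of a further step of the class at its electronic reaction energy plus 1.6 kcal/mol, margin 0.3 kcal/mol, as far as that range reaches from the median; a margin here is on the correction alone, not on the reaction energy's own accuracy. Here the rule by the count of molecules leaves -34.1 kcal/mol as it stands, and the calculation gives -32.3 kcal/mol: a gap of 1.8 kcal/mol, inside that rule's margin of 1.8 kcal/mol. The class's rule, worked likewise: -34.1 kcal/mol plus 1.6 kcal/mol gives -32.5 kcal/mol, 0.2 kcal/mol from the computed -32.3 kcal/mol, inside the class's margin of 0.3 kcal/mol; on this step the class's rule is the closer of the two. B3LYP-D3(BJ)/def2-SVP puts this step's electronic reaction energy too high: on the same geometries ωB97M-V/def2-TZVP gives -43.4 kcal/mol.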